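The step is `CC(=O)[C:3]1=[CH:5][C:6](=O)[C@@H:9]1C>>CC(=O)/[C:3]([CH:5]=[C:6]=O)=[CH:9]/C`, and the one bond to break is C6-C9. No bond forms. The drawn reactant has a four-membered ring, and the drawn product has none. C5-C3 drops to a single bond. C6-C5 rises to a double bond. C3-C9 rises to a double bond. As drawn, from left to right, this step is an electrocyclic ring opening of a cyclobutenone to a vinylketene.

What do I call the barrier of this step? How high is it in bare electronic energy? How far does the number move when I pass to other kinds of energy? Where does it stand at other levels on the same geometries? And where does the step end?

I need a convention before any energy. The level is ωB97M-V/def2-TZVP//B3LYP-D3(BJ)/def2-SVP in the gas phase, the energies are given in electronic energy and a barrier is counted from the reactant at its lowest located minimum, unless something else is named. In the calculation, the climb to the saddle point comes out as a 31.9 kcal/mol barrier at ωB97M-V/def2-TZVP//B3LYP-D3(BJ)/def2-SVP in the gas phase, in electronic energy, above the reactant at its lowest located minimum.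

I commit to that as my starting figure and walk through the kinds of energy one at a time. With zero-point energy I have a 30.3 kcal/mol barrier at ωB97M-V/def2-TZVP//B3LYP-D3(BJ)/def2-SVP in the gas phase, in electronic energy with zero-point energy, above the reactant at its lowest located minimum. Enthalpy comes next, as a 30.2 kcal/mol barrier at ωB97M-V/def2-TZVP//B3LYP-D3(BJ)/def2-SVP in the gas phase, in enthalpy, above the reactant at its lowest located minimum. The harmonic free energy comes to a 30.5 kcal/mol barrier at ωB97M-V/def2-TZVP//B3LYP-D3(BJ)/def2-SVP in the gas phase, in free energy (harmonic, 1 atm), above the reactant at its lowest located minimum.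

The treatment of low modes after Grimme gives each vibration an entropy between that of a harmonic oscillator and that of a free rotor, closer to the rotor the softer the vibration, while zero-point energy and enthalpy stay harmonic. With those low modes I write down a 30.4 kcal/mol barrier at ωB97M-V/def2-TZVP//B3LYP-D3(BJ)/def2-SVP in the gas phase, in free energy (low modes after Grimme, 1 atm), above the reactant at its lowest located minimum.

Now the standard state. The harmonic treatment gives a 30.5 kcal/mol barrier at ωB97M-V/def2-TZVP//B3LYP-D3(BJ)/def2-SVP in the gas phase, in free energy (harmonic, 1 M), above the reactant at its lowest located minimum. The treatment of low modes gives a 30.4 kcal/mol barrier at ωB97M-V/def2-TZVP//B3LYP-D3(BJ)/def2-SVP in the gas phase, in free energy (low modes after Grimme, 1 M), above the reactant at its lowest located minimum.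

I go back to bare electronic energy and keep the geometries fixed. Only the level changes now. On the geometries optimised at B3LYP-D3(BJ)/def2-SVP, the saddle point's and those of the minima on both sides, the barrier in electronic energy above the reactant at its lowest located minimum in the gas phase comes to 28.7 kcal/mol at B3LYP-D3(BJ)/def2-SVP, 29.3 kcal/mol at B3LYP/6-31G(d), 27.6 kcal/mol at B3LYP-D3(BJ)/def2-TZVP, 31.0 kcal/mol at M06-2X/def2-TZVP and 31.9 kcal/mol at ωB97M-V/def2-TZVP.

I take each value in turn against the level that made the geometries. From B3LYP-D3(BJ)/def2-SVP to B3LYP/6-31G(d)//B3LYP-D3(BJ)/def2-SVP the barrier, counted from the reactant at its lowest located minimum, moves by 0.6 kcal/mol: the two values count as about the same; both barriers are in electronic energy in the gas phase. Next, from B3LYP-D3(BJ)/def2-SVP to B3LYP-D3(BJ)/def2-TZVP//B3LYP-D3(BJ)/def2-SVP the barrier, counted from the reactant at its lowest located minimum, falls by 1.1 kcal/mol; both barriers are in electronic energy in the gas phase. Then, from B3LYP-D3(BJ)/def2-SVP to M06-2X/def2-TZVP//B3LYP-D3(BJ)/def2-SVP the barrier, counted from the reactant at its lowest located minimum, rises by 2.3 kcal/mol; both barriers are in electronic energy in the gas phase.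

One question remains: where does the step lead? The path shows a -4.8 kcal/mol reaction energy at B3LYP-D3(BJ)/def2-SVP in the gas phase, in electronic energy, between the minima at the two ends of the path. The step ends on a -2.6 kcal/mol reaction energy at ωB97M-V/def2-TZVP//B3LYP-D3(BJ)/def2-SVP in the gas phase, in electronic energy, between the minima at the two ends of the path.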